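Which bonds have to be made and broken in `C1CC1C[CH2:5][N+:2]#[C-:9]>>C1CC1C[CH2:5][C:9]#[N:2]`?

As drawn, from left to right, this step is a rearrangement of an isocyanide to a nitrile.

One bond forms, C5-C9, and one bond breaks, C5-N2. C5 is the atom common to both of them. N2 is its partner in the reactant and C9 is its partner in the product. Both structures hold the same atoms, so the whole change lies in how these three atoms are joined.

What is the reactant, read from one end to the other? A cyclopropane ring, three carbon atoms in all, bears a chain of two methylene carbons. The first of these has no label and joins the ring to C5. The second is C5 itself, and the isocyano group stands on it through N2.

What sits at the reacting atoms? C5 bears two hydrogens, the unlabelled methylene carbon and N2. N2 carries a formal positive charge and has two neighbours: C5 and C9. C9 carries a formal negative charge, bears no hydrogen and is the terminal atom of the molecule, bonded to N2 alone. N2 and C9 are joined by a triple bond.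

Which parts of the molecule carry no bond that changes? The cyclopropane ring, the unlabelled methylene carbon and the two hydrogens on C5 are the same in both structures. The link between N2 and C9 is drawn as a triple bond on both sides of the arrow.

What is new in the product? C5 now bears C9 through the new bond, and the chain ends in a cyano group. C9 now stands between C5 and N2, and N2 is the terminal atom. Both of these atoms are formally neutral.

In this class one molecule passes through the saddle point; level, geometries and harmonic frequencies: B3LYP-D3(BJ)/def2-SVP; an ideal gas, 298.15 K, 1 atm; barriers count from the reactant at its lowest located minimum.

Added here are the changes in zero-point energy and thermal enthalpy and the entropy term, which is minus the temperature times the change in entropy.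

A correction of -1.9 kcal/mol leads from 43.8 kcal/mol in electronic energy to 41.9 kcal/mol in free energy.

The entropy term alone comes to -0.1 kcal/mol: a single molecule keeps its translation and nearly all its rotation on the way to the saddle point.

192 reactions counted for the class: a median correction of -1.5 kcal/mol, four in five between -1.9 kcal/mol and -1.3 kcal/mol; here it lies at the lower end of that range.

Taking 1.5 kcal/mol off the electronic barrier of each of these reactions gave the one in free energy to within 0.4 kcal/mol in at least four cases in five: the margin to keep.

43.8 kcal/mol less 1.5 kcal/mol leaves 42.3 kcal/mol; computed: 41.9 kcal/mol; the gap, 0.4 kcal/mol, lies inside the margin.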